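`COC(=O)[C:7](/[CH:6]=[N:1]/c1ccc(OC)cc1)=[N+:3]=[N-:9]`

The carbon C7 carries the ester group and a diazo group, in which N3 is bonded to C7 and N9 stands at the end of the chain. C7 is also bonded to C6, the carbon of an imine, and the imine nitrogen N1 bears the para-methoxyphenyl ring. The step is drawn as `COC(=O)[C:7](/[CH:6]=[N:1]/c1ccc(OC)cc1)=[N+:3]=[N-:9]>>COC(=O)[c:7]1[cH:6][n:1](-c2ccc(OC)cc2)[n:9][n:3]1`. The step drawn here, read from left to right, is a ring closure of an alpha-diazoimine to a 1,2,3-triazole. The new bond N1-N9 forms, and the product ring is made up of C7, C6, N1, N9 and N3. The ester group stays on C7 and the aryl group stays on N1.

The forecaster reasoned that the ester group should stabilize the reactant and raise the barrier a little. It reasoned that the electron-releasing aryl group would make N1 a better nucleophile and pull the barrier back down. The forecaster assumed that the lowest conformer of the reactant would be extended, and that the cost of bringing the two arms together would be folded into the barrier. The forecaster argued that turning an open diazo compound into a triazole with a new nitrogen-nitrogen bond should make the step strongly downhill.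

What follows is electronic energy at ωB97M-V/def2-TZVP on geometries from B3LYP-D3(BJ)/def2-SVP in the gas phase wherever nothing else is named, with each barrier counted from the reactant at its lowest located minimum. For the closure the calculation finds a barrier in electronic energy above the reactant at its lowest located minimum at ωB97M-V/def2-TZVP//B3LYP-D3(BJ)/def2-SVP in the gas phase that comes to 9.5 kcal/mol. The blind forecast of 15.0 kcal/mol for the barrier in electronic energy above the reactant at its lowest located minimum at ωB97M-V/def2-TZVP//B3LYP-D3(BJ)/def2-SVP in the gas phase lies 5.5 kcal/mol over the calculated value.

Zero-point energy comes next, giving a barrier in electronic energy with zero-point energy above the reactant at its lowest located minimum at ωB97M-V/def2-TZVP//B3LYP-D3(BJ)/def2-SVP in the gas phase that comes to 9.3 kcal/mol. Enthalpy brings a barrier in enthalpy above the reactant at its lowest located minimum at ωB97M-V/def2-TZVP//B3LYP-D3(BJ)/def2-SVP in the gas phase that comes to 8.6 kcal/mol. Free energy then gives a barrier in free energy (harmonic, 1 atm) above the reactant at its lowest located minimum at ωB97M-V/def2-TZVP//B3LYP-D3(BJ)/def2-SVP in the gas phase that comes to 10.1 kcal/mol. The treatment of low modes after Grimme gives each vibration an entropy between that of a harmonic oscillator and that of a free rotor, closer to the rotor the softer the vibration, and leaves zero-point energy and enthalpy harmonic. This treatment yields a barrier in free energy (low modes after Grimme, 1 atm) above the reactant at its lowest located minimum at ωB97M-V/def2-TZVP//B3LYP-D3(BJ)/def2-SVP in the gas phase that comes to 9.9 kcal/mol. The change of standard state brings a barrier in free energy (harmonic, 1 M) above the reactant at its lowest located minimum at ωB97M-V/def2-TZVP//B3LYP-D3(BJ)/def2-SVP in the gas phase that comes to 10.1 kcal/mol. Its counterpart with the treated low modes is a barrier in free energy (low modes after Grimme, 1 M) above the reactant at its lowest located minimum at ωB97M-V/def2-TZVP//B3LYP-D3(BJ)/def2-SVP in the gas phase that comes to 9.9 kcal/mol.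

The same geometries can carry other levels, and the barrier in electronic energy above the reactant at its lowest located minimum in the gas phase, always with the saddle point and the minima on both sides as optimised at B3LYP-D3(BJ)/def2-SVP, comes to 6.8 kcal/mol at B3LYP-D3(BJ)/def2-SVP, 6.2 kcal/mol at B3LYP-D3(BJ)/6-31G(d), 11.4 kcal/mol at M06-2X/6-311+G(d,p) and 9.5 kcal/mol at ωB97M-V/def2-TZVP. Within one functional, going from B3LYP-D3(BJ)/def2-SVP to B3LYP-D3(BJ)/6-31G(d)//B3LYP-D3(BJ)/def2-SVP, in electronic energy in the gas phase, moves the barrier, counted from the reactant at its lowest located minimum, by 0.6 kcal/mol, which counts as about the same. With another functional, going from B3LYP-D3(BJ)/def2-SVP to M06-2X/6-311+G(d,p)//B3LYP-D3(BJ)/def2-SVP, in electronic energy in the gas phase, raises the barrier, counted from the reactant at its lowest located minimum, by 4.6 kcal/mol.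

Solvent models come last: going from the gas phase to a conductor-like polarizable continuum model of acetonitrile at B3LYP-D3(BJ)/def2-SVP, in electronic energy, moves the barrier, counted from the reactant at its lowest located minimum, by 0.2 kcal/mol, which counts as about the same, and going from the gas phase to the SMD (solvation model based on density) continuum model of acetonitrile at B3LYP-D3(BJ)/def2-SVP, in electronic energy, moves the barrier, counted from the reactant at its lowest located minimum, by 0.4 kcal/mol, which counts as about the same. The same pair of models for the second solvent follows: going from the gas phase to a conductor-like polarizable continuum model of toluene at B3LYP-D3(BJ)/def2-SVP, in electronic energy, moves the barrier, counted from the reactant at its lowest located minimum, by 0.1 kcal/mol, which counts as about the same, and going from the gas phase to the SMD (solvation model based on density) continuum model of toluene at B3LYP-D3(BJ)/def2-SVP, in electronic energy, moves the barrier, counted from the reactant at its lowest located minimum, by 0.6 kcal/mol, which counts as about the same.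

The step carries a -14.5 kcal/mol reaction energy in electronic energy between the minima at the two ends of the path at B3LYP-D3(BJ)/def2-SVP in the gas phase. It also shows a -19.6 kcal/mol reaction energy in electronic energy between the minima at the two ends of the path at ωB97M-V/def2-TZVP//B3LYP-D3(BJ)/def2-SVP in the gas phase. The separated molecules give a -19.6 kcal/mol reaction energy in electronic energy between the separate, relaxed molecules of the two sides at ωB97M-V/def2-TZVP//B3LYP-D3(BJ)/def2-SVP in the gas phase. The blind forecast of -42.0 kcal/mol for the reaction energy in electronic energy between the separate, relaxed molecules of the two sides at ωB97M-V/def2-TZVP//B3LYP-D3(BJ)/def2-SVP in the gas phase lies 22.4 kcal/mol under the calculated value.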